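Let us look at what sits on the reacting atoms in `CCC(=O)c1cccc([C:2]#[N+:5][S-:9])c1.Cl[C:7]#[CH:6]>>CCC(=O)c1cccc(-[c:2]2[n:5][s:9][cH:6][c:7]2Cl)c1`. C2 carries a benzene ring, and that ring holds a propanoyl group meta to C2. N5 stands next to C2 with a formal plus charge, and S9 ends the chain with a formal minus charge. In the other molecule, C7 carries a chlorine and C6 a hydrogen, with a triple bond between them. Two bonds form, C2-C7 and S9-C6, so a five-membered ring closes through C2, N5, S9, C6 and C7. In the drawn product the chlorine stands on C7, right beside the carbon that holds the benzene ring. The step drawn here, read from left to right, is a 1,3-dipolar cycloaddition of a nitrile sulfide to an alkyne.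

We take the saddle point and the minima on both sides as optimised at B3LYP-D3(BJ)/def2-SVP, in the gas phase, and every other level we name today is a single point on those structures. Two questions stay open on our whiteboard. How high is the barrier at each level? And how far does each of those barriers lie from the one at the level of the structures?

Our convention, before we write down any energy: barriers are counted from the separated molecules; unless something else is named they are given in electronic energy, in the gas phase, at B3LYP-D3(BJ)/def2-SVP. We start the column with a barrier in electronic energy above the separated molecules at B3LYP-D3(BJ)/def2-SVP in the gas phase that comes to 7.6 kcal/mol. Beneath it goes a barrier in electronic energy above the separated molecules at B3LYP/6-31G(d)//B3LYP-D3(BJ)/def2-SVP in the gas phase that comes to 16.1 kcal/mol. The next line of the column holds a barrier in electronic energy above the separated molecules at B3LYP-D3(BJ)/6-31G(d)//B3LYP-D3(BJ)/def2-SVP in the gas phase that comes to 8.0 kcal/mol. We then turn to a different name and write a barrier in electronic energy above the separated molecules at M06-2X/def2-TZVP//B3LYP-D3(BJ)/def2-SVP in the gas phase that comes to 14.0 kcal/mol. The column closes with a barrier in electronic energy above the separated molecules at ωB97X-D/6-311+G(d,p)//B3LYP-D3(BJ)/def2-SVP in the gas phase that comes to 13.2 kcal/mol.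

Now the whole step, from the two molecules on the left to the one on the right. Our second column opens with a -84.9 kcal/mol reaction energy in electronic energy between the separate, relaxed molecules of the two sides at B3LYP-D3(BJ)/def2-SVP in the gas phase. Beneath it we put a -78.1 kcal/mol reaction energy in electronic energy between the separate, relaxed molecules of the two sides at B3LYP/6-31G(d)//B3LYP-D3(BJ)/def2-SVP in the gas phase and a -86.4 kcal/mol reaction energy in electronic energy between the separate, relaxed molecules of the two sides at B3LYP-D3(BJ)/6-31G(d)//B3LYP-D3(BJ)/def2-SVP in the gas phase. The last two lines carry a -84.1 kcal/mol reaction energy in electronic energy between the separate, relaxed molecules of the two sides at M06-2X/def2-TZVP//B3LYP-D3(BJ)/def2-SVP in the gas phase and a -87.6 kcal/mol reaction energy in electronic energy between the separate, relaxed molecules of the two sides at ωB97X-D/6-311+G(d,p)//B3LYP-D3(BJ)/def2-SVP in the gas phase.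

Back to the barrier, and to our second question, taking the levels in the same order. Going from B3LYP-D3(BJ)/def2-SVP to B3LYP/6-31G(d)//B3LYP-D3(BJ)/def2-SVP, in electronic energy in the gas phase, raises the barrier, counted from the separated molecules, by 8.4 kcal/mol. Then, on the next line, going from B3LYP-D3(BJ)/def2-SVP to B3LYP-D3(BJ)/6-31G(d)//B3LYP-D3(BJ)/def2-SVP, in electronic energy in the gas phase, moves the barrier, counted from the separated molecules, by 0.4 kcal/mol, which counts as about the same. For the third line, going from B3LYP-D3(BJ)/def2-SVP to M06-2X/def2-TZVP//B3LYP-D3(BJ)/def2-SVP, in electronic energy in the gas phase, raises the barrier, counted from the separated molecules, by 6.4 kcal/mol. And for the last, going from B3LYP-D3(BJ)/def2-SVP to ωB97X-D/6-311+G(d,p)//B3LYP-D3(BJ)/def2-SVP, in electronic energy in the gas phase, raises the barrier, counted from the separated molecules, by 5.6 kcal/mol.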